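`CC(N)(C[CH:5](C)[CH3:9])[C:7](C)=[O:8]`

The bonds change in a ring of six atoms at the saddle point: C5, H5, C7, O8, H9 and C9. Here is how a bench chemist reads it off the drawing. The starting material `CC(=O)C(C)(N)CC(C)C` carries a ketone at one end and an isobutyl tail at the other. With labels it is `CC(N)(C[CH:5](C)[CH3:9])[C:7](C)=[O:8]`. C5 is the branching carbon of that tail and holds H5. C9 is one of its methyl groups and holds H9. C7 is the carbonyl carbon, and O8 is its oxygen.

The product is `CC(N)(C[C:5](C)=[CH2:9])[CH:7](C)[OH:8]`, an alcohol with an alkene in the tail. Two hydrogens have moved across within one molecule. C5-H5 breaks and C7-H5 forms. C9-H9 breaks and O8-H9 forms. C5-C9 rises to a double bond, and C7-O8 drops to a single bond. The tail is oxidised and the ketone is reduced, all in the same step.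

The saddle point and the minima on both sides of it were optimised at B3LYP-D3(BJ)/def2-SVP; each of the other levels is a single point on those geometries. How high is the barrier for this double hydrogen transfer? How much does the number move when another level is put on the same structures? A word on conventions comes ahead of any number: energies are given in electronic energy at B3LYP-D3(BJ)/def2-SVP in the gas phase, unless something else is named, and a barrier is counted from the minimum at the reactant end of the path.

For the climb itself, the calculation gives a 57.2 kcal/mol barrier in electronic energy above the minimum at the reactant end of the path at B3LYP-D3(BJ)/def2-SVP in the gas phase. Leaving out the dispersion correction, the calculation gives a 58.5 kcal/mol barrier in electronic energy above the minimum at the reactant end of the path at B3LYP/def2-SVP//B3LYP-D3(BJ)/def2-SVP in the gas phase. Next in line, the calculation gives a 63.5 kcal/mol barrier in electronic energy above the minimum at the reactant end of the path at M06-2X/def2-TZVP//B3LYP-D3(BJ)/def2-SVP in the gas phase. The fourth level yields a 62.7 kcal/mol barrier in electronic energy above the minimum at the reactant end of the path at ωB97M-V/def2-TZVP//B3LYP-D3(BJ)/def2-SVP in the gas phase.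

What does the alcohol cost against the ketone? At the geometry's own level the calculation gives a 14.3 kcal/mol reaction energy in electronic energy between the minima at the two ends of the path at B3LYP-D3(BJ)/def2-SVP in the gas phase. The uncorrected variant gives a 15.4 kcal/mol reaction energy in electronic energy between the minima at the two ends of the path at B3LYP/def2-SVP//B3LYP-D3(BJ)/def2-SVP in the gas phase. Then the calculation gives an 11.1 kcal/mol reaction energy in electronic energy between the minima at the two ends of the path at M06-2X/def2-TZVP//B3LYP-D3(BJ)/def2-SVP in the gas phase, and after it a 12.9 kcal/mol reaction energy in electronic energy between the minima at the two ends of the path at ωB97M-V/def2-TZVP//B3LYP-D3(BJ)/def2-SVP in the gas phase.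

Now the shifts of the barrier, in that order of levels. According to the calculation, at B3LYP-D3(BJ)/def2-SVP, in electronic energy, the D3(BJ) dispersion term lowers the barrier, counted from the minimum at the reactant end of the path, by 1.4 kcal/mol. Set against B3LYP-D3(BJ)/def2-SVP, M06-2X/def2-TZVP//B3LYP-D3(BJ)/def2-SVP raises the barrier, counted from the minimum at the reactant end of the path, by 6.4 kcal/mol, both in electronic energy in the gas phase. Set against B3LYP-D3(BJ)/def2-SVP, ωB97M-V/def2-TZVP//B3LYP-D3(BJ)/def2-SVP raises the barrier, counted from the minimum at the reactant end of the path, by 5.5 kcal/mol, both in electronic energy in the gas phase.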